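A synthetic chemist reads a drawing like this one for what is attached where. Here is the step as drawn: `[c:8]1([O-:9])c(C)cc(cc1C)-c1c(c2c([nH]1)ccc(c2)OC)C.[CH3:2][Br:1]>>COc1cc2c(cc1)[nH]c(c2C)-c1cc(C)[c:8]([O:9][CH3:2])c(c1)C.[Br-:1]`. O9 carries the negative charge and sits on the ring carbon C8, and both ring carbons next to C8 bear a methyl group. C2 is a methyl carbon bonded to Br1 and three hydrogens. The drawing shows a displacement of halide from an alkyl halide by an aryloxide. As drawn, O9-C2 forms and C2-Br1 breaks.

Several things are open. How close are O9 and C2 at the saddle point, and how stretched is C2-Br1? Do O9, C2 and Br1 line up? How much has each bond changed there? Which partner gives electrons? How high is the climb?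

The saddle point has O9-C2 measuring 2.02 Å and C2-Br1 at 2.38 Å in the transition state. The two sides of the step give C2-Br1 at 1.96 Å at the reactant end of the path and an O9-C2 distance of 1.44 Å at the product end of the path. Do the three atoms line up? The optimised structure shows an angle O9-C2-Br1 of 178° at the transition state.

For the next figures, GFN2-xTB gave both the charges and the Wiberg bond orders. How far have the bonds changed at the transition state? The structure carries a bond order of 0.34 for O9-C2 at the transition state and a bond order of 0.54 for C2-Br1. Which partner gives electrons? In the calculation, the substrate has given up charge at the transition state, and the bromomethane has taken up charge at the transition state.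

Behind geometries and energies stands OrbMol v2 (a neural network potential). Now for the height of the climb: the measure is gas-phase electronic energy, from the complex of the two partners, except where stated. The step has a barrier of 13.2 kcal/mol. The path began from one starting conformer. The potential aims to copy ωB97M-V with def2-TZVPD.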